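`[Ni:1]([Br:5])([CH2:4][CH2:3]c1c(COc2nccnc2NC(NC(C)(C)C)=O)cccc1)<-[P:2](C(C)(C)C)(C)C(C)(C)C`

What stays the same on both sides of the step is the aryl ring and its ortho arm, a methylene ether to a pyrazine that carries a tert-butyl urea, together with P2 and Br5 on Ni1. The step is this: `[Ni:1]([Br:5])([CH2:4][CH2:3]c1c(COc2nccnc2NC(NC(C)(C)C)=O)cccc1)<-[P:2](C(C)(C)C)(C)C(C)(C)C>>[NiH:1]<-1([Br:5])(<-[P:2](C(C)(C)C)(C)C(C)(C)C)<-[CH2:4]=[CH:3]1c1ccccc1COc1nccnc1NC(NC(C)(C)C)=O`. Arrows in the drawing mark ligand atoms that lend electrons to the metal, and neighbouring carbons with arrows are held side-on as one unit. What happens here is the loss of a beta hydrogen from a nickel alkyl to the metal. The ligands on Ni1 at the start include di-tert-butylmethylphosphine and bromide. OrbMol v2 (a neural network potential) produced the energies and geometries. By the drawing, Ni1-H3 forms, and C3-H3 breaks; C3 joins Ni1 as part of the bound alkene. Though it is not drawn, at the start H3 and C3 are already held by Ni1, an agostic contact.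

The forecaster was given the drawing, the kind of step, the method and a note on the starting form, but no number. The forecaster read the start as an already pre-organised, neutral nickel alkyl, with little reorganisation ahead of it: no ligand had to leave, and no rotation was needed to bring H3 to the metal. It pictured the step as mainly a slide of H3 from C3 onto Ni1 while C3 and C4 tightened toward a side-on alkene. It took the benzylic position of C3 to weaken C3-H3 further, as the growing double bond gained conjugation with the aryl ring. It judged that bromide let nickel, with its fairly weak bond to hydrogen, accept the incoming hydride well, and that the electron-rich phosphine supported back-donation into the forming alkene. The main cost, in its view, was the stabilisation lost from the contact at this electron-poor centre on the way up, with a slight addition if the phosphine and the ortho substituent twisted the aryl ring at the saddle. It gave the distant pyrazine and urea arm little part unless that arm touched the metal. It settled on a low barrier and a fairly late saddle in metal-hydrogen terms, with the hydride bond almost formed.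

OrbMol v2 approximates ωB97M-V/def2-TZVPD, and a small network taught at that level on similar steps corrected its electronic energies. The complex was taken as a singlet throughout. The scale is gas-phase electronic energy, from the starting form. From there the path passes over a barrier that comes to 2.3 kcal/mol. One starting conformer lies behind the barrier. The guess of 6.0 kcal/mol for the barrier proved 3.7 kcal/mol too high. The end lies at 0.9 kcal/mol against the start, which counts as level. In one direction, forward or back, the barrier is near the method's error. The electronic energies contain no zero-point energy, while a hydrogen moves in this step. Counting zero-point energy, less than one kcal/mol is left of the reverse barrier. At the start C4 stands across Ni1 from P2, at the end the former H3 from Br5, and no rearranged form was computed.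

Turning to the geometry, C3-H3 is 1.23 Å at the outset. The angle C3-H3-Ni1 is 96° at the outset. Ni1-C3 is 2.12 Å at the outset. Ni1-C4 moves from 1.88 Å at the outset to 2.01 Å at the top. At the outset C4-C3 is 1.47 Å, at the top 1.39 Å, at the finish 1.36 Å. At the top Ni1-P2 is 2.20 Å; it is 2.26 Å at the outset and 2.15 Å at the finish. At the outset Ni1-Br5 is 2.30 Å, at the top 2.35 Å, at the finish 2.38 Å. The saddle-point length of C3-H3 is left out, as the method fixes it less well. Ni1-H3 is 1.61 Å at the outset, 1.44 Å at the top and 1.44 Å at the finish. On Ni1-H3 at the transition state the forecaster gave 1.47 Å, which is 0.03 Å too long.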